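Before any number, what does the drawing itself settle? The diene `C1C[C:3](=[CH2:7])[C:1]1=[CH2:9]` has C1 and C3 as neighbours in a four-membered ring. Each of them carries a bare methylene end, C9 on C1 and C7 on C3, and neither end bears a substituent. The aldehyde `c1coc(C[CH:5]=[O:8])c1` has its carbonyl carbon C5 joined to the oxygen O8, to one hydrogen and to a methylene group, and that methylene links C5 to a furan ring.

The reaction as drawn is `C1C[C:3](=[CH2:7])[C:1]1=[CH2:9].c1coc(C[CH:5]=[O:8])c1>>c1coc(C[C@H:5]2[CH2:9][C:1]3=[C:3](CC3)[CH2:7][O:8]2)c1`. Which bonds have to change? C9-C5 forms and C7-O8 forms. C1-C3 rises to a double bond. C9-C1 drops to a single bond, C3-C7 drops to a single bond, and C5-O8 drops to a single bond. The product `c1coc(C[C@H:5]2[CH2:9][C:1]3=[C:3](CC3)[CH2:7][O:8]2)c1` holds a new ring of six atoms, C5, C9, C1, C3, C7 and O8, fused to the four-membered ring at C1 and C3.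

Where, then, is the fork? The exo path and the endo path share these bonds and the product as drawn, and on each the reacting atoms form a ring of six atoms at the transition state. What could tell them apart with no calculation at hand?

The forecaster pictured the furylmethyl arm as the one difference. On the exo path the arm was expected to point away and to gain nothing. On the endo path it should lie over the diene. The forecaster reasoned that the flexible methylene would let the furan fold back against the diene. It judged that a contact between two flat fragments would bring a stabilization under a method that counts dispersion. The forecaster expected that the folded arm would pay a conformational cost. It thought that the contact would be imperfect. The forecaster expected that the endo transition state would lie below the exo one, and it guessed a figure for the gap between them.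

Unless something else is named, an energy here is an electronic energy at ωB97M-V/def2-TZVP on geometries from B3LYP-D3(BJ)/def2-SVP in the gas phase and a barrier is counted from the separated molecules. On the ordering of the two barriers, the blind forecast that the endo path would have the lower barrier holds: the barrier in electronic energy above the separated molecules at ωB97M-V/def2-TZVP//B3LYP-D3(BJ)/def2-SVP in the gas phase on the endo path, 23.2 kcal/mol, is lower than that on the exo path, 24.3 kcal/mol. The blind forecast of 1.2 kcal/mol for the gap by which the endo path would lie below the other, both barriers taken in electronic energy above the separated molecules at ωB97M-V/def2-TZVP//B3LYP-D3(BJ)/def2-SVP in the gas phase, came out 0.1 kcal/mol too large, which counts as a hit.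

Taken on its own terms, the barrier in electronic energy above the separated molecules at ωB97M-V/def2-TZVP//B3LYP-D3(BJ)/def2-SVP in the gas phase of the exo path lies 1.1 kcal/mol above that of the endo path. On these energies, the endo path is favoured over the exo path, of the paths computed.

A sceptic next wants the same two barriers from the functional that supplied the geometries. The exo path has an 18.7 kcal/mol barrier in electronic energy above the separated molecules at B3LYP-D3(BJ)/def2-SVP in the gas phase on the exo path. The endo path has a 17.7 kcal/mol barrier in electronic energy above the separated molecules at B3LYP-D3(BJ)/def2-SVP in the gas phase on the endo path.

What about the end of each path? The reaction energy in electronic energy between the separate, relaxed molecules of the two sides at ωB97M-V/def2-TZVP//B3LYP-D3(BJ)/def2-SVP in the gas phase on the endo path, -24.2 kcal/mol, and that on the exo path, -24.7 kcal/mol, are about the same.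

That leaves the transition states themselves. How far has each one travelled along its path, and what do its atoms carry? Any answer needs a convention: bond orders are Wiberg bond orders in the IAO basis and charges are IAO charges, at B3LYP-D3(BJ)/def2-SVP. The transition state is central in both paths. Do the two paths differ in the progress of the forming bonds, or in the charges on the four atoms that join up? The two paths are about the same in the mean share of their change in bond order that the two forming bonds have made, the charge on C9, the charge on C7, the charge on C5, the charge on O8 and the synchronicity, all at the transition state. One question stays open, the balance between the two forming bonds on the endo path. C9-C5 is further along than C7-O8 at the endo transition state.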